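How high is the barrier for this ring to lose carbon monoxide, and which of the possible numbers is "the barrier"?

Good question, and we start at the drawing: `Fc1cccc([C:4]2=[C:7](F)[C:8](=[O:1])[C:3](=[O:2])[O:10]2)c1>>[O+:2]#[C-:3].Fc1cccc([C:4](=[O:10])[C:7](F)=[C:8]=[O:1])c1`. The reactant is a five-membered ring. C3 carries O2 as a carbonyl group and sits between O10 and C8. C8 carries O1 as a second carbonyl group and is joined to C7, which bears a fluorine. C4 bears the fluorophenyl ring and is bonded to O10, and C4 and C7 share the ring's double bond.

As drawn, from left to right, this step is a loss of carbon monoxide from a furan-2,3-dione to an alpha-oxoketene.

Now follow the bonds. O10-C3 breaks and C3-C8 breaks, so C3 leaves with O2. O10-C4 rises to a double bond, C8-C7 rises to a double bond, and C7-C4 drops to a single bond.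

What might one expect from the structures alone? The forecaster pictured both ring bonds to C3 breaking in one motion. It reasoned that the fluorine on C7 should stabilize negative character developing there. It argued that the aryl group on C4 should stabilize the forming carbonyl through conjugation. The forecaster judged that the nascent triple bond and the new conjugation would be the only compensation for two sigma bonds breaking at once. The forecaster reasoned that the two lost sigma bonds would be nearly balanced by the opening of the ring, the strong triple bond of carbon monoxide and the new conjugation. It concluded that the fragmentation should still be uphill in electronic energy.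

Let us fix the conventions before any number. From here on, energies are given in electronic energy at ωB97M-V/def2-TZVP//B3LYP-D3(BJ)/def2-SVP in the gas phase and a barrier is counted from the reactant at its lowest located minimum, unless something else is named. The step meets a barrier that comes to 33.2 kcal/mol in electronic energy above the reactant at its lowest located minimum at ωB97M-V/def2-TZVP//B3LYP-D3(BJ)/def2-SVP in the gas phase. The blind forecast of 30.0 kcal/mol for the barrier in electronic energy above the reactant at its lowest located minimum at ωB97M-V/def2-TZVP//B3LYP-D3(BJ)/def2-SVP in the gas phase turned out 3.2 kcal/mol too low.

Where does the count begin? A second starting point is the minimum at the reactant end of the path, and from it the count gives a barrier that comes to 33.2 kcal/mol in electronic energy above the minimum at the reactant end of the path at ωB97M-V/def2-TZVP//B3LYP-D3(BJ)/def2-SVP in the gas phase.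

Next, keep the structures and change the level. On the geometries optimised at B3LYP-D3(BJ)/def2-SVP, the saddle point's and those of the minima on both sides, the barrier in electronic energy above the reactant at its lowest located minimum in the gas phase comes to 35.8 kcal/mol at B3LYP-D3(BJ)/def2-SVP, 34.2 kcal/mol at B3LYP-D3(BJ)/6-31G(d), 40.9 kcal/mol at PBE0-D3(BJ)/def2-TZVP and 33.2 kcal/mol at ωB97M-V/def2-TZVP. Take the shifts one at a time: going from B3LYP-D3(BJ)/def2-SVP to B3LYP-D3(BJ)/6-31G(d)//B3LYP-D3(BJ)/def2-SVP, in electronic energy in the gas phase, lowers the barrier, counted from the reactant at its lowest located minimum, by 1.6 kcal/mol. Next, going from B3LYP-D3(BJ)/def2-SVP to PBE0-D3(BJ)/def2-TZVP//B3LYP-D3(BJ)/def2-SVP, in electronic energy in the gas phase, raises the barrier, counted from the reactant at its lowest located minimum, by 5.1 kcal/mol.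

The medium comes last. At B3LYP-D3(BJ)/def2-SVP, in electronic energy, a conductor-like polarizable continuum model of toluene in place of the gas phase raises the barrier, counted from the reactant at its lowest located minimum, by 1.7 kcal/mol. Likewise, at B3LYP-D3(BJ)/def2-SVP, in electronic energy, the SMD (solvation model based on density) continuum model of toluene in place of the gas phase raises the barrier, counted from the reactant at its lowest located minimum, by 3.0 kcal/mol. For the second solvent, at B3LYP-D3(BJ)/def2-SVP, in electronic energy, a conductor-like polarizable continuum model of acetonitrile in place of the gas phase raises the barrier, counted from the reactant at its lowest located minimum, by 3.2 kcal/mol. In the same way, at B3LYP-D3(BJ)/def2-SVP, in electronic energy, the SMD (solvation model based on density) continuum model of acetonitrile in place of the gas phase raises the barrier, counted from the reactant at its lowest located minimum, by 4.7 kcal/mol.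

Where does the step lead? The ends of the path show a reaction energy that comes to 21.3 kcal/mol in electronic energy between the minima at the two ends of the path at ωB97M-V/def2-TZVP//B3LYP-D3(BJ)/def2-SVP in the gas phase. The geometry's own level gives a reaction energy that comes to 27.9 kcal/mol in electronic energy between the minima at the two ends of the path at B3LYP-D3(BJ)/def2-SVP in the gas phase. The two separated sides give a reaction energy that comes to 23.2 kcal/mol in electronic energy between the separate, relaxed molecules of the two sides at ωB97M-V/def2-TZVP//B3LYP-D3(BJ)/def2-SVP in the gas phase. The blind forecast of 6.0 kcal/mol for the reaction energy in electronic energy between the separate, relaxed molecules of the two sides at ωB97M-V/def2-TZVP//B3LYP-D3(BJ)/def2-SVP in the gas phase turned out 17.2 kcal/mol too low.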